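`c1c2cnn(c2nc(n1)Nc1[cH:3][c:7]([C:1]([N:6]2[C@H:2](C)CC[CH2:4]2)=[O:5])n(C)c1)[C@@H]1C[C@H]2C[C@H]2C1`

Start with the core, a pyrazole fused to a pyrimidine. A cyclopentane with a cyclopropane fused onto it hangs from a pyrazole nitrogen, and an amine bridge runs from the pyrimidine to a pyrrole that bears a methyl on its own nitrogen. At C7, the pyrrole carbon beside that nitrogen, sits the carbonyl carbon C1, and C1 joins N6, the nitrogen of a pyrrolidine with a methyl on C2.

`c1c2cnn(c2nc(n1)Nc1[cH:3][c:7]([C:1]([N:6]2[C@H:2](C)CC[CH2:4]2)=[O:5])n(C)c1)[C@@H]1C[C@H]2C[C@H]2C1`

The moving part is C1-N6, the bond from the carbonyl to the pyrrolidine. No bond forms or breaks: this is a rotation about the bond from carbon to nitrogen in a tertiary amide. N6 bonds to the branched C2 on one side and the unbranched C4 on the other. The source of the energies and structures is OrbMol v2, which is a neural network potential.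

Beforehand, a forecaster saw the kind of step, the drawing and a short note on the start, and no number. The forecaster reasoned that turning about C1-N6 had to break the overlap between the nitrogen lone pair and the carbonyl, and that a pyrrolidine nitrogen was a good donor that usually gave a fairly high amide barrier. It judged that the electron-rich pyrrole at C7 competed with N6 for the carbonyl and brought that barrier down. It added that the methyl on the pyrrole nitrogen and the methyl on C2 both strained the flat amide, and that twisting relieved some of this, with nothing around the molecule to favour the polar flat form. It placed C2 beside O5 and C4 facing the pyrrole at the start, and thought this the roomier arrangement, as the small oxygen accommodated the branched carbon. At the end C2 and its methyl pressed on the pyrrole, but the aromatic ring could twist to ease the contact, so it took the uphill penalty to be mild. At the saddle point it pictured the nitrogen turning pyramidal and losing its hold on the carbonyl, which stretched C1-N6 toward a single bond.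

Counting starts at the starting form, in gas-phase electronic energy, unless said otherwise. The computation returns a saddle point 12.4 kcal/mol above the start in electronic energy. The barrier belongs to a single starting conformer. On the barrier in electronic energy the forecaster named 14.0 kcal/mol, which is 1.6 kcal/mol too high. Adding vibrations gives 12.6 kcal/mol as the free energy of activation at 298 K and one atmosphere (low modes treated after Grimme).

The second minimum sits 1.9 kcal/mol above the first in electronic energy. In free energy at 298 K the end lies at 2.5 kcal/mol against the start. That minimum faces a return barrier of 10.5 kcal/mol in electronic energy. On end minus start in electronic energy the forecaster offered 1.0 kcal/mol, which is 0.9 kcal/mol too low.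

Now follow the groups on N6 around the carbonyl. The side of O5 is held by C2 in the form it leaves and by C4 in the form it reaches. At the saddle point both groups on N6 lean toward O5, one on each face of the carbonyl plane. At the saddle point the torsion angle O5-C1-N6-C4 comes to 58°; it is about 155° in the form it leaves and about -5° in the form it reaches. The torsion angle O5-C1-N6-C2 reads -58° at the transition state, against about 0° in the form it leaves and about -160° in the form it reaches.

What happens to the bond itself? C1-N6 stands at 1.44 Å at the transition state, against 1.36 Å in the form it leaves and 1.36 Å in the form it reaches. For the axis at the transition state the guess was 1.45 Å, 0.01 Å too long. What does the nitrogen do? In the form it leaves the angle sum at N6 is 357°, at the saddle point about 330°, in the form it reaches 356°. And the carbonyl? C1-O5 runs from 1.23 Å in the form it leaves to 1.22 Å in the transition state and to 1.23 Å in the form it reaches.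

What of the pyrrole on the far side of C1? The group joined through C1-C7 turns as well. The departure from flat about C1-C7 moves from about 25° in the form it leaves to about 0° in the transition state and to about 30° in the form it reaches. In the form it leaves C1-C7 is 1.48 Å, at the saddle point 1.45 Å, in the form it reaches 1.48 Å.

Only one of the two paths over the top was followed. The cyclopropane, the pyrimidine and the amine bridge sit away from C1-N6 in the drawing. OrbMol v2 mimics ωB97M-V in def2-TZVPD.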